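Here is what the forecaster saw first: `[H]/[N:4]=[C:3](\C=C)[CH:9](O)[C:5](=O)O>>C=C/[C:3]([NH:4][C:5](=O)O)=[CH:9]\O`. The forecaster thought of a shift of the carboxyl carbon C5 from C9 over to N4, passing C3 on the way.

I read the drawn atoms next. C3 carries the vinyl group and is double-bonded to N4. N4 carries a hydrogen. C9 carries a hydroxyl group and the carboxyl carbon C5. On the right-hand side, C5 sits on N4, and C3 and C9 share a double bond. So C5-N4 forms, C9-C5 breaks, C3-N4 drops to a single bond, and C9-C3 rises to a double bond.

Now the forecast, step by step. The forecaster pictured a three-center arrangement with C5 partly bonded to C9 and N4 at once. It reasoned that the hydroxyl oxygen on C9 would push electrons in as the bond to C5 loosened. It reasoned that the new enol and its conjugation with the vinyl group would give a strong driving force. It argued that a carbon-carbon bond would still have to break with no acid or base to help. The forecaster judged that the barrier would come from weighing that driving force against the cost of a three-center shift. It expected the two partial bonds to C5 to be comparable in length, and that the bond to nitrogen would be a little longer given a later onset of bonding. The forecaster concluded that this balance would mean a central transition state.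

I turn to the calculation. Unless something else is named, an energy here is an electronic energy at ωB97M-V/def2-TZVP on geometries from B3LYP-D3(BJ)/def2-SVP in the gas phase, and a barrier is counted from the minimum at the reactant end of the path. The path has a single stage, and its top carries a single imaginary frequency of 580i cm-1.

How high is that top? Keeping the structures of the saddle point and of the minima on both sides as B3LYP-D3(BJ)/def2-SVP gave them, the barrier in electronic energy above the minimum at the reactant end of the path in the gas phase is 46.8 kcal/mol at B3LYP-D3(BJ)/def2-SVP, 48.6 kcal/mol at M06-2X/def2-TZVP and 48.7 kcal/mol at ωB97M-V/def2-TZVP. On the height, the blind forecast of 37.0 kcal/mol for the barrier in electronic energy above the minimum at the reactant end of the path at ωB97M-V/def2-TZVP//B3LYP-D3(BJ)/def2-SVP in the gas phase lies 11.7 kcal/mol under the calculated value. I also want the energy of the whole step. The calculation puts it as a reaction energy in electronic energy between the minima at the two ends of the path at ωB97M-V/def2-TZVP//B3LYP-D3(BJ)/def2-SVP in the gas phase that comes to -11.6 kcal/mol.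

Now the lengths. I start with the bond that breaks. It stands at a C9-C5 distance of 1.53 Å at the reactant end of the path, and next comes a C9-C5 distance of 1.86 Å at the transition state. The forecast of 1.90 Å for C9-C5 is 0.04 Å longer than the calculated value and counts as a hit.

Then the bond that forms. It reaches a C5-N4 distance of 1.37 Å at the product end of the path. Its value on the way there is a C5-N4 distance of 1.56 Å at the transition state. The forecast of 2.00 Å for C5-N4 is 0.44 Å longer than the calculated value.

How far have the bonds come? Charges are IAO charges and bond orders are Wiberg bond orders in the IAO basis, at B3LYP-D3(BJ)/def2-SVP. The two bonds to C5 show a C5-N4 bond order of 0.76 at the transition state and a C9-C5 bond order of 0.53. The other two bonds of the step show a C9-C3 bond order of 1.14 and a C3-N4 bond order of 1.49. N4 carries a charge of -0.42 e on N4 at the reactant end of the path, and then a charge of -0.25 e on N4 at the transition state. I measure the progress bond by bond: C5-N4 has covered 65% of the way to its product bond order, and C9-C5 has covered 43% of the way to its product bond order. The two forming and breaking bonds have made 54% of their change in bond order on average. C9-C5 makes up 69% of the stretching of the two forming and breaking bonds in the imaginary mode, and C5-N4 makes up 31% of the stretching of the two forming and breaking bonds in the imaginary mode. As for the overall look, the blind forecast that the transition state would be central holds: the saddle point is central.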